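`[N-:5]=[N+:1]=[O:2].C/[CH:7]=[CH:8]/CO`

Five atoms make up the ring in which the bonds change: O2, N1 and N5 of nitrous oxide, and C7 and C8 of the alkene. The reaction as drawn is `[N-:5]=[N+:1]=[O:2].C/[CH:7]=[CH:8]/CO>>C[C@H:7]1[O:2][N:1]=[N:5][C@@H:8]1CO`. The step drawn here, read from left to right, is a 1,3-dipolar cycloaddition of nitrous oxide to an alkene.

In nitrous oxide, N1 stands in the centre of a three-atom chain and is drawn with a double bond to each end, O2 on one side and N5 on the other. In the alkene, C7 carries the methyl group and C8 the hydroxymethyl group, and the double bond between them is drawn trans. Each end of the chain goes to a different alkene carbon: O2 to C7, the carbon with the methyl group, and N5 to C8, the carbon with the hydroxymethyl group. Two bonds form, O2-C7 and N5-C8, and they close the ring drawn on the right. O2-N1 drops to a single bond, and C7-C8 drops to a single bond. No bond breaks outright in the drawing: O2 remains attached to N1, and C7 remains attached to C8. On the right, C7 and C8 are both stereocentres, and each keeps the group it carried on the left.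

The structures alone leave open the height of the barrier and the place of the transition state on the path. Throughout, by bond order is meant the Wiberg bond order in the IAO basis, by charge the IAO charge. For the energies, what follows is electronic energy at B3LYP-D3(BJ)/def2-SVP in the gas phase, with each barrier counted from the complex of the two partners, wherever nothing else is named.

The two bonds to look at along the path are O2-C7 and N5-C8. At 3% of the stretch of the path in which the bonds change, the electronic energy at B3LYP-D3(BJ)/def2-SVP in the gas phase is 14.4 kcal/mol above the complex of the two partners, with O2-C7 at 2.48 Å (bond order 0.05), N5-C8 at 2.46 Å (0.06).

Where does the transition state lie? 44% of the stretch of the path in which the bonds change lies before the transition state. And where does it lie by the change in bond order? The two forming bonds have made 39% of their change in bond order at the transition state, on average: by that measure (under 40% early, over 60% late) it is early; where it lies on the way, in per cent of the stretch, is another measure. How high is the barrier? The calculation gives a 26.3 kcal/mol barrier above the complex of the two partners, in electronic energy at B3LYP-D3(BJ)/def2-SVP in the gas phase. Beside it stands a 30.7 kcal/mol barrier above the complex of the two partners, in electronic energy at ωB97M-V/def2-TZVP//B3LYP-D3(BJ)/def2-SVP in the gas phase. Along the path the bonds change in one stage.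

O2-C7 and N5-C8 are again the bonds to read. At 51% of the stretch of the path in which the bonds change, the electronic energy at B3LYP-D3(BJ)/def2-SVP in the gas phase is 25.7 kcal/mol above the complex of the two partners, with O2-C7 at 2.05 Å (bond order 0.39), N5-C8 at 1.96 Å (0.51). The path goes on beyond the point at 51% of that stretch: the energy there is still 31.2 kcal/mol above the minimum at the product end of the path. The step has a reaction energy that comes to -5.5 kcal/mol between the minima at the two ends of the path, in electronic energy at B3LYP-D3(BJ)/def2-SVP in the gas phase.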